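`C[C:9](C#N)=[N+:4]=[N-:7].CCN(C)[C:8]#[N:2]`

What happens to the barrier and the transition state of this ring-forming reaction when the group on C9 is a cyano group in place of an acetyl group?

The single change is that group on C9. The cyano member is `C[C:9](C#N)=[N+:4]=[N-:7].CCN(C)[C:8]#[N:2]>>CCN(C)[C:8]1=[N:2][N:7]=[N:4][C@:9]1(C)C#N`, and the acetyl member is `CC(=O)[C:9](C)=[N+:4]=[N-:7].CCN(C)[C:8]#[N:2]>>CCN(C)[C:8]1=[N:2][N:7]=[N:4][C@:9]1(C)C(C)=O`. Everything else is alike: C9 also carries a methyl group and is joined to N4, N4 is joined to N7, and the partner is one molecule in both, with C8 triple-bonded to N2. In each reaction two bonds form, C9-C8 and N7-N2, and a ring of five atoms closes: C9, N4, N7, N2 and C8. The group that varies sits directly on C9, an atom that gains a bond in the step.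

Does the change alter the height of the barrier? Does it alter how far the new bonds have come at the transition state, or the charges on the reacting atoms? Does it alter where the step ends?

Energies come in here, and energies are given in electronic energy at ωB97M-V/def2-TZVP//B3LYP-D3(BJ)/def2-SVP in the gas phase and a barrier is counted from the separated molecules, unless something else is named. In the calculation, going from the acetyl member to the cyano member lowers the barrier in electronic energy above the separated molecules at ωB97M-V/def2-TZVP//B3LYP-D3(BJ)/def2-SVP in the gas phase by 1.2 kcal/mol, from 24.3 kcal/mol to 23.1 kcal/mol.

Now the transition states, where the bond orders are of Wiberg's kind, in the IAO basis and the charges are IAO charges, at B3LYP-D3(BJ)/def2-SVP. Each has its reacting atoms in a ring of five atoms, and in the acetyl member the carbonyl group on C9 is s-trans, with its oxygen on the side of its bond to C9 away from the double bond C9-N4. The bond to ask about next is C9-C8, at the atom that carries the change; then comes N7-N2, at the other end of the forming ring. How far have these two come in each member, how evenly, and what charge sits on C9, N7, C8 and N2? The two members are about the same in the mean share of their change in bond order that the two forming bonds have made, the charge on C9, the charge on N7, the charge on C8, the charge on N2 and the synchronicity, all at the transition state. Along the path, the transition state is early in both members.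

Where does the step end? Both products hold C8 double-bonded to N2 and N7 double-bonded to N4, with C9 as a ring carbon bearing the methyl group and the group that varies. For the end of the step, the calculation finds that the reaction energy in electronic energy between the separate, relaxed molecules of the two sides at ωB97M-V/def2-TZVP//B3LYP-D3(BJ)/def2-SVP in the gas phase for the acetyl member, -20.6 kcal/mol, is higher than that for the cyano member, -22.6 kcal/mol.

The calculation also carries a second pair of barriers, and in it the barrier in electronic energy above the separated molecules at B3LYP-D3(BJ)/def2-SVP in the gas phase for the acetyl member, 20.6 kcal/mol, and that for the cyano member, 20.2 kcal/mol, are about the same.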